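The forecaster could see the two drawn structures, the bonds that change, and the ring that the reacting atoms form. It could see no energy, no length and no bond order. The reactant is `CCC(=O)[C@:4](C)([CH2:1][CH:2]=[CH2:6])[CH:3]=[CH2:5]` and the product is `CCC(=O)/[C:4](C)=[CH:3]\[CH2:5][CH2:6][CH:2]=[CH2:1]`.

What do the drawings alone say? C4 carries a methyl group, the propanoyl group, the vinyl arm that begins at C3 and the allyl arm that begins at C1. C1-C4 breaks. C6-C5 forms between the two terminal alkene carbons. In the product C4 is an alkene carbon next to the carbonyl group. At the transition state the reacting atoms form a ring of six atoms, in the boat shape, and the carbonyl group has the s-cis arrangement relative to the partial double bond C4-C3.

How high should the barrier be? The forecaster reasoned that the acyl group on C4 would steady partial radical character there and ease the climb. It thought that the boat shape would cost extra energy against a chair. It expected the s-cis arrangement of the carbonyl group to add a further cost, so the barrier should come out above that of a chair path with the same acyl group.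

How long should the two partial bonds be? The forecaster argued that the acyl group would loosen the breaking bond more than the forming one. It expected both partial bonds to be long, and it expected the breaking bond to be the longer of the two.

Where on the path should the saddle point lie? The forecaster concluded that it would be central, with bonding in each of the two bonds developed to a similar degree.

Now the geometry of the optimised saddle point. The new bond comes into view as C6-C5 measuring 2.38 Å at the transition state, on its way to C6-C5 measuring 1.55 Å at the product end of the path. The blind forecast of 2.15 Å for C6-C5 at the transition state is 0.23 Å shorter than the calculated value.

The bond that is given up starts as C1-C4 measuring 1.57 Å at the reactant end of the path. At the saddle point the calculation has C1-C4 measuring 2.32 Å at the transition state. On this second distance, the forecast of 2.27 Å for C1-C4 is 0.05 Å shorter than the calculated value and counts as a hit. Setting the two side by side, C6-C5 at the transition state, 2.38 Å, is longer than C1-C4, 2.32 Å. The forecaster's guess that the breaking bond would be the longer of the two does not hold.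

How far has each bond come? A convention is needed here: the charges are IAO charges and the bond orders are of Wiberg's kind, in the IAO basis. The saddle point shows C6-C5 with a bond order of 0.29 at the transition state and C1-C4 with a bond order of 0.33. Counted as progress, C6-C5 has covered 30% of the way to its product bond order, while C1-C4 has covered 65% of the way to its product bond order. The four bonds of the two allyl halves can be asked about as well. On the side of C1 the structure has C2-C1 with a bond order of 1.46 and C6-C2 with a bond order of 1.53. On the side of C4 it has C4-C3 with a bond order of 1.35 and C3-C5 with a bond order of 1.57.

What is the sequence along the path? Along the path C1-C4 changes before C6-C5, and along the path the bonds change in one stage. The same analysis yields a synchronicity of 0.63 at the transition state.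

Where does that place the saddle point? On average the two forming and breaking bonds stand at 47% of their change in bond order at the transition state. As to its position, the blind forecast that the transition state would be central holds: the saddle point is central.

What does the step release overall? For the energies a second convention applies: unless something else is named, an energy here is an electronic energy at B3LYP-D3(BJ)/def2-SVP in the gas phase, and a barrier is counted from the reactant at its lowest located minimum. Between the two sides the calculation finds a reaction energy of -4.6 kcal/mol in electronic energy between the separate, relaxed molecules of the two sides at B3LYP-D3(BJ)/def2-SVP in the gas phase.

Does a surrounding medium touch the climb? For acetonitrile, going from the gas phase to the SMD (solvation model based on density) continuum model of acetonitrile at B3LYP-D3(BJ)/def2-SVP, in electronic energy, moves the barrier, counted from the reactant at its lowest located minimum, by 0.1 kcal/mol, which counts as about the same. For toluene, going from the gas phase to the SMD (solvation model based on density) continuum model of toluene at B3LYP-D3(BJ)/def2-SVP, in electronic energy, moves the barrier, counted from the reactant at its lowest located minimum, by 0.0 kcal/mol, which counts as about the same.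

What do other functionals make of the same geometries? One of them returns a 42.6 kcal/mol barrier in electronic energy above the reactant at its lowest located minimum at M06-2X/6-31G(d)//B3LYP-D3(BJ)/def2-SVP in the gas phase. Another returns a 44.2 kcal/mol barrier in electronic energy above the reactant at its lowest located minimum at ωB97X-D/def2-SVP//B3LYP-D3(BJ)/def2-SVP in the gas phase. A third returns a 38.0 kcal/mol barrier in electronic energy above the reactant at its lowest located minimum at PBE0-D3(BJ)/def2-TZVP//B3LYP-D3(BJ)/def2-SVP in the gas phase.

That leaves the height of the climb at the level of the geometry itself, which comes out as a 34.3 kcal/mol barrier in electronic energy above the reactant at its lowest located minimum at B3LYP-D3(BJ)/def2-SVP in the gas phase. The blind forecast of 38.0 kcal/mol for the barrier in electronic energy above the reactant at its lowest located minimum at B3LYP-D3(BJ)/def2-SVP in the gas phase lies 3.7 kcal/mol over the calculated value.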